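Let us read this case off the drawing, as you would at the blackboard. The enol partner is `[H]/N=C\[C:3]([OH:2])=[CH:5]/C`. Look at what sits on its reacting atoms: C3 carries the hydroxyl group made of O2 and H2, it carries an imine arm on its other side, and it is doubly bonded to C5, which bears a methyl group. The other partner is `[NH:1]=[CH2:7]`, nothing but a methylene end C7 doubly bonded to N1. The product is `[H]/N=C\[C:3](=[O:2])[CH:5](C)[CH2:7][NH2:1]`.

Which bonds must change? C5-C7 forms and N1-H2 forms, while O2-H2 breaks. C5-C3 drops to a single bond, C3-O2 rises to a double bond, and C7-N1 drops to a single bond. Count the atoms involved, C5, C3, O2, H2, N1 and C7, and you have a ring of six atoms at the transition state.

What would one say from the structures alone? The forecaster reasoned that the conjugated enol would make C5 a fair nucleophile, and it reasoned that the plain imine would be a weaker electrophile than a carbonyl group. The forecaster thought that the pull toward the ketone should keep the barrier moderate. On the sequence, the forecaster expected the carbon-carbon bond to change before the nitrogen picks up its hydrogen. The forecaster argued that the hydrogen has an easy way across a short gap, so it expected one continuous stage with no intermediate. It also expected a central transition state.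

Now walk the path. Two conventions are needed: energies are given in electronic energy at B3LYP-D3(BJ)/def2-SVP in the gas phase, unless something else is named, and a barrier is counted from the complex of the two partners; and the bond orders are of Wiberg's kind, in the IAO basis.

Where does H2 stand near the top, and where are C5 and C7? The calculation gives this answer: 26% into the stretch of the path in which the bonds change, the electronic energy at B3LYP-D3(BJ)/def2-SVP in the gas phase stands at 16.0 kcal/mol above the complex of the two partners; C5-C7 is 2.42 Å long (bond order 0.24), N1-H2 is 1.26 Å long (0.46), O2-H2 is 1.22 Å long (0.42). How high is the top itself? The calculation gives a barrier of 16.2 kcal/mol in electronic energy above the complex of the two partners at B3LYP-D3(BJ)/def2-SVP in the gas phase. Beside it stands a barrier of 21.4 kcal/mol in electronic energy above the complex of the two partners at ωB97M-V/def2-TZVP//B3LYP-D3(BJ)/def2-SVP in the gas phase. On the height: the blind forecast of 20.0 kcal/mol for the barrier in electronic energy above the complex of the two partners at B3LYP-D3(BJ)/def2-SVP in the gas phase came out 3.8 kcal/mol too high.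

And where on the path is the top? By the calculation, the transition state lies at 27% of the stretch of the path in which the bonds change. On its position: the blind forecast that the transition state would be central holds: judged by how far the bond changes have come, the transition state is central.

Now go to the product end and look again at the same three bonds. According to the calculation, 99% into the stretch of the path in which the bonds change, the electronic energy at B3LYP-D3(BJ)/def2-SVP in the gas phase stands at -11.0 kcal/mol above the complex of the two partners; C5-C7 is 1.67 Å long (bond order 0.87), N1-H2 is 1.02 Å long (0.90), O2-H2 is 2.14 Å long (0.02).

Is there a rest anywhere on the way? On the shape of the path: the blind forecast that the path would run in one stage holds: the path has a single stage. On the sequence of the bonds: the forecast that C5-C7 would change before N1-H2 along the path has the numbers leaning against it: near the top they put N1-H2 ahead, though not by enough on every measure for a firm call.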